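The reaction as drawn is `c1(C2CCCCC2)c([C:1]#[CH:4])n(c2cc(C(O)=O)ccc12)CC(N1CCC(N(C)C)CC1)=O.C1CCCCC1[N:6]=[N+:7]=[N-:3]>>C1CCCC(C1)c1c2c(n(c1-[c:1]1[cH:4][n:3][n:7][n:6]1C1CCCCC1)CC(N1CCC(N(C)C)CC1)=O)cc(cc2)C(=O)O`. On the left stand two molecules. The substrate is an indole whose ring nitrogen carries a methylene group, linked through an amide to a piperidine ring with a dimethylamino group. The indole carbon next to the alkyne carries a cyclohexyl group, and the benzene ring carries a carboxylic acid. In the alkyne, C1 is bonded to the indole, and C4 is the terminal carbon with its hydrogen. The cyclohexyl azide has N6 bonded to its ring, N7 in the middle of the azide chain and N3 as the outer atom. On the right the alkyne and the azide have become a single five-membered ring, which carries the cyclohexyl group and the indole on neighbouring atoms. The new bonds are C4-N3 and C1-N6.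

In kind, the step is a cycloaddition of an azide to a terminal alkyne that gives the 1,5-triazole.

How high should the barrier be? The forecaster was shown the structures, the changing bonds, the method and the questions, but no number. The forecaster reasoned that the azide and the alkyne must both bend before any bonding pays back. It expected slight help from conjugation of the alkyne with the indole. The forecaster thought the cyclohexyl group beside C1 and the amide-bearing methylene would press on the incoming cyclohexyl group on N6. It also expected the indole to twist and lose some conjugation. It assumed that dispersion between the partners would raise the barrier further. The forecaster concluded that the value should lie slightly above that of a simple alkyl azide with a simple alkyne.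

And the forming bonds at the saddle point? The forecaster reasoned that repulsion around C1 and N6 should hold that pair further apart. It expected the unobstructed C4-N3 contact to be the shorter of the two.

Now the calculation. Values are gas-phase electronic energy, measured from the partners' complex. OrbMol v2 (a neural network potential) supplied both energies and geometries. The potential stands in for ωB97M-V/def2-TZVPD. A small network trained on like steps at the potential's target DFT level corrected geometries and energies alike. For this step the computation shows a 30.4 kcal/mol barrier. The blind forecast of 24.0 kcal/mol for the barrier lay 6.4 kcal/mol too low. Only one starting conformer and arrangement of the partners was followed.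

What separates the two sides of the reaction? The step as a whole has a -63.4 kcal/mol reaction energy, between the path's two minima.

What does the saddle point look like in its bonds? Wiberg bond orders and charges stem from GFN2-xTB. The forming bonds appear as C4-N3 with a bond order of 0.34 at the saddle and C1-N6 with a bond order of 0.22. The alkyne and azide units show C4-C1 with a bond order of 2.48, N6-N7 with a bond order of 1.49 and N7-N3 with a bond order of 2.03.

Where has charge gone between the two molecules? The substrate has given up electron density at the transition state, and the cyclohexyl azide has taken up electron density at the saddle point.

That leaves the distances. The computed structure shows C4-N3 measuring 2.04 Å at the transition state. The guess of 2.05 Å for C4-N3 ended up 0.01 Å too long. Beside it stands C1-N6 measuring 2.23 Å at the saddle. The guess of 2.27 Å for C1-N6 lay 0.04 Å too long.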